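Question: for the addition of `C=CC#[N+][O-]` to `CC1=CC1`, how high is the barrier, how long are the two new bonds at the transition state, and where along the path does that transition state lie?

The forecaster thought at once of a cycloaddition in which a three-atom unit adds across a double bond through one transition state. The drawn structures allow that reading. In the labelled reaction `C=C[C:5]#[N+:2][O-:6].C[C:1]1=[CH:7]C1>>C=C[C:5]1=[N:2][O:6][C@@H:7]2C[C@:1]12C` the chain C5, N2, O6 of one molecule meets the two alkene carbons C1 and C7 of the other. C5-C1 forms and O6-C7 forms, and the product `C=C[C:5]1=[N:2][O:6][C@@H:7]2C[C@:1]12C` carries a new five-membered ring fused to the three-membered ring that was already there. C1 bears the methyl group, C7 a hydrogen, and C5 bears the vinyl group. To fix the names, partner A is `C=C[C:5]#[N+:2][O-:6]`, which bears N2, C5 and O6, and partner B is `C[C:1]1=[CH:7]C1`, which bears C1 and C7.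

The forecaster reasoned that the double bond inside the three-membered ring is the decisive feature. It expected the alkene carbons to find relief as soon as they begin to pyramidalize toward the saturated ring of the product. Such an alkene should be an unusually willing partner, and the forecaster concluded that the barrier would be low. It assumed that the complex of the two molecules would be only weakly bound, so that this starting point should change the count very little. The vinyl group was thought to help a little by extending the conjugation of the three-atom unit.

On the two new bonds, the forecaster argued that the carbon end of the three-atom unit would engage its alkene carbon more closely than the oxygen end would engage the other. The forecaster thought that the methyl group and the vinyl group, meeting at the carbon-carbon contact, would stretch that distance somewhat. It still expected the carbon-carbon distance to be the shorter of the two and the carbon-oxygen distance the longer. From a low barrier the forecaster inferred that the transition state should lie early, with both molecules still close to their starting shapes.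

Now the calculation, beginning with the geometry. At the saddle point the reacting atoms form a ring of five atoms, and the motion across it has a single imaginary frequency of 422i cm-1. The optimised structure shows a C5-C1 distance of 2.31 Å at the transition state, which goes on to a C5-C1 distance of 1.50 Å at the product end of the path. On this carbon-carbon contact, the blind forecast of 2.20 Å for C5-C1 at the transition state was 0.11 Å too short, which counts as a hit. The oxygen end has an O6-C7 distance of 2.37 Å, and the finished bond shows an O6-C7 distance of 1.41 Å at the product end of the path. The blind forecast of 2.42 Å for O6-C7 at the transition state was 0.05 Å too long, which counts as a hit.

How far have the bonds changed at that point? A convention comes in here: the charges are IAO charges and the bond orders are of Wiberg's kind, in the IAO basis, at B3LYP-D3(BJ)/def2-SVP. By this count C5-C1 has covered 23% of the way to its product bond order at the transition state, and O6-C7 has covered 19% of the way to its product bond order. The bonds that give up order stand at a bond order of 2.08 for C5-N2, a bond order of 1.64 for C1-C7 and a bond order of 1.44 for N2-O6. The whole set of changes has a synchronicity of 0.91 at the transition state, and along the path the bonds change in one stage. As for the two new bonds as a pair, on average the two forming bonds stand at 21% of their change in bond order at the transition state. Regarding the position of the saddle point on the path, the blind forecast that the transition state would be early holds: the transition state is early.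

What remains is the energy. For everything that comes next, the level is PBE0-D3(BJ)/def2-TZVP//B3LYP-D3(BJ)/def2-SVP in the gas phase and the energies are given in electronic energy, unless something else is named; a barrier is counted from the complex of the two partners. The step as a whole has a reaction energy of -65.0 kcal/mol in electronic energy between the minima at the two ends of the path at PBE0-D3(BJ)/def2-TZVP//B3LYP-D3(BJ)/def2-SVP in the gas phase. The climb to the saddle point comes out as a 14.8 kcal/mol barrier in electronic energy above the complex of the two partners at PBE0-D3(BJ)/def2-TZVP//B3LYP-D3(BJ)/def2-SVP in the gas phase. For this height, the blind forecast of 7.5 kcal/mol for the barrier in electronic energy above the complex of the two partners at PBE0-D3(BJ)/def2-TZVP//B3LYP-D3(BJ)/def2-SVP in the gas phase was 7.3 kcal/mol too low.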